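Two bonds have to form in `C[C:3](=[O:10])[CH:8]=[C:5]=[O:7].[CH2:4]=[O:9]>>C[C:3]1=[CH:8][C:5](=[O:7])[O:9][CH2:4][O:10]1`: O10-C4 and C5-O9. Around them, the drawing rewrites other bonds. C4-O9 drops to a single bond, O10-C3 drops to a single bond, C8-C5 drops to a single bond, and C3-C8 rises to a double bond. The product carries a six-membered ring. As drawn, from left to right, this step is a [4+2] cycloaddition of an alpha-oxoketene with a carbonyl compound to a 1,3-dioxin-4-one.

A sceptic stops here and asks what "the barrier" of this step refers to. The saddle point is one structure, but which kind of energy is being quoted for it? Where does the count begin? Each answer has to be asked for separately.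

Before any number is trusted, the convention has to be stated: the level is ωB97M-V/def2-TZVP//B3LYP-D3(BJ)/def2-SVP in the gas phase and the energies are given in electronic energy, unless something else is named; a barrier is counted from the separated molecules. On that footing, the calculation gives a barrier in electronic energy above the separated molecules at ωB97M-V/def2-TZVP//B3LYP-D3(BJ)/def2-SVP in the gas phase that comes to 2.7 kcal/mol.

What happens once the vibrations of the molecules enter? With zero-point energy included, the step shows a barrier in electronic energy with zero-point energy above the separated molecules at ωB97M-V/def2-TZVP//B3LYP-D3(BJ)/def2-SVP in the gas phase that comes to 5.0 kcal/mol. Enthalpy is the next kind to check, and here the step has a barrier in enthalpy above the separated molecules at ωB97M-V/def2-TZVP//B3LYP-D3(BJ)/def2-SVP in the gas phase that comes to 4.0 kcal/mol.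

The free energy of activation is the difference in free energy between the saddle point and its starting point, the quantity that enters a rate constant. What does it come to for this saddle point? The harmonic treatment brings a barrier in free energy (harmonic, 1 atm) above the separated molecules at ωB97M-V/def2-TZVP//B3LYP-D3(BJ)/def2-SVP in the gas phase that comes to 15.9 kcal/mol. Does the answer hang on how the low modes are handled? The treatment after Grimme brings a barrier in free energy (low modes after Grimme, 1 atm) above the separated molecules at ωB97M-V/def2-TZVP//B3LYP-D3(BJ)/def2-SVP in the gas phase that comes to 16.3 kcal/mol. Does it hang on the standard state as well? Two figures answer that, one for each treatment of the low modes: a barrier in free energy (harmonic, 1 M) above the separated molecules at ωB97M-V/def2-TZVP//B3LYP-D3(BJ)/def2-SVP in the gas phase that comes to 14.0 kcal/mol and a barrier in free energy (low modes after Grimme, 1 M) above the separated molecules at ωB97M-V/def2-TZVP//B3LYP-D3(BJ)/def2-SVP in the gas phase that comes to 14.4 kcal/mol.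

One assumption remains to be tested: the separated molecules as the zero. The two partners also form a complex, and that minimum stands at the reactant end of the path. How far apart do these two zeros lie? Counted from the complex of the two partners the barrier in electronic energy at B3LYP-D3(BJ)/def2-SVP in the gas phase is 6.6 kcal/mol higher than counted from the separated molecules. One caution: in a basis of this size each partner borrows the other's basis functions once the two are close, which lowers the complex and the transition state by a few kcal/mol against the separated molecules (basis-set superposition).

What do the barriers look like from the complex, then? Electronic energy there gives a barrier in electronic energy above the complex of the two partners at ωB97M-V/def2-TZVP//B3LYP-D3(BJ)/def2-SVP in the gas phase that comes to 7.6 kcal/mol. In free energy, with the low modes after Grimme, the count gives a barrier in free energy (low modes after Grimme, 1 M) above the complex of the two partners at ωB97M-V/def2-TZVP//B3LYP-D3(BJ)/def2-SVP in the gas phase that comes to 10.2 kcal/mol.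

Where does the step lead? The calculation reports a reaction energy of -30.3 kcal/mol in electronic energy between the minima at the two ends of the path at B3LYP-D3(BJ)/def2-SVP in the gas phase. The path ends with a reaction energy of -30.6 kcal/mol in electronic energy between the minima at the two ends of the path at ωB97M-V/def2-TZVP//B3LYP-D3(BJ)/def2-SVP in the gas phase.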